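The case is drawn as `C(NC(=O)c1noc(-c2c(O)[c:2]c(c(-c3ccc(C)cc3)c2)OC[CH:6]=[CH2:9])c1-c1ccc(CN2CCN(CC2)C)cc1)C>>C(=O)(NCC)c1noc(c1-c1ccc(cc1)CN1CCN(CC1)C)-c1c(O)[c:2]2[CH2:9][CH:6]COc2c(-c2ccc(cc2)C)c1`. In the reactant, C2 is the radical carbon of the aryl ring. One of its ring neighbours bears the hydroxyl group, and the other bears the ether oxygen of the allyl chain. That chain carries C6, with one hydrogen, and the methylene end C9. This is a six-membered ring closure by an aryl radical onto an allyl group. One bond forms, C9-C2, and C9-C6 becomes a single bond, with the unpaired electron on C6 in the product.

The forecaster reasoned that an aryl radical with its electron in an in-plane orbital should be very reactive. It expected a strongly exothermic step with an early transition state. Attack at the unsubstituted terminal carbon should be easy, and the neighbouring hydroxyl group should add no serious hindrance. The forecaster thought that the short tether would make the closure geometrically less comfortable. It also reasoned that freezing the tether rotations should add some free energy to the barrier. The forming bond was expected to be long, and the ring constraint was thought to favour the shorter part of the range for such additions.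

Now the transition state: how long is the forming bond there? The structures give C9-C2 of length 2.35 Å at the saddle, with C9-C2 measuring 1.51 Å at the product end. The blind guess of 2.32 Å for C9-C2 at the saddle point came out 0.03 Å too short. For the alkene bond, the calculation gives C9-C6 at 1.32 Å at the reactant end of the path, C9-C6 measuring 1.34 Å at the saddle point and C9-C6 measuring 1.48 Å in the path's last minimum.

How high is the step? The origin of both geometries and energies is the neural network potential OrbMol v2. For the energies, counting starts at the reactant-side minimum, in gas-phase free energy (1 atm, 298 K, Grimme's treatment of low modes). The closure of the ring has a 6.0 kcal/mol barrier. The blind forecast of 9.0 kcal/mol for the barrier lay 3.0 kcal/mol too high. Overall, the step has a -39.1 kcal/mol reaction energy, between the minima at either end. The path began from a single initial conformer. The potential was fitted to ωB97M-V in def2-TZVPD.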